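Which bonds are new and which are gone when the two molecules of this step combine, as drawn in `CC[C:9](C)=[N+:4]=[N-:2].CS[CH:6]=[CH2:8]>>CC[C@@:9]1(C)[N:4]=[N:2][C@@H:6](SC)[CH2:8]1`?

C9 of the diazo compound bears an ethyl group and a methyl group beside its bond to N4, and the chain runs on to the terminal nitrogen N2, with a formal positive charge on N4 and a formal negative charge on N2. The alkene is methyl vinyl sulfide: C6 bears a hydrogen and the sulfur of a methylthio group, and C8 is a methylene end. The step drawn here, read from left to right, is a 1,3-dipolar cycloaddition of a diazo compound to an alkene.

The product is one neutral molecule, a cyclic azo compound with a five-membered ring of C9, N4, N2, C6 and C8. Two bonds form: C9-C8 joins the substituted carbon of the diazo compound to the methylene end, and N2-C6 joins the terminal nitrogen to the sulfur-bearing carbon. C9-N4 drops to a single bond, and C8-C6 drops to a single bond. The double bond of the ring lies between N4 and N2, and neither nitrogen carries a formal charge in the product. C9 and C6 are the two stereocentres of the product, each drawn with a defined configuration.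

Both levels are run on one set of geometries, from B3LYP-D3(BJ)/def2-SVP; all energies are electronic energies in the gas phase; by reaction energy is meant the difference between the separate, relaxed molecules of the two sides. For this step the calculation gives a reaction energy of -37.4 kcal/mol at B3LYP-D3(BJ)/def2-SVP and of -43.8 kcal/mol at ωB97M-V/def2-TZVP: a shift of -6.4 kcal/mol. Within the class, over 719 counted steps, the shift has its median at -5.9 kcal/mol; -7.4 kcal/mol to -4.4 kcal/mol holds eight of ten; among those counted, this step lies inside that span. Given a further step of the class, the reaction energy at ωB97M-V/def2-TZVP is estimated as the one at B3LYP-D3(BJ)/def2-SVP less 5.9 kcal/mol, usually to within 1.5 kcal/mol (how far the span above reaches from its median); the margin is on the shift between the two levels alone, not on how accurate either level is. On this step: -37.4 kcal/mol less 5.9 kcal/mol gives -43.3 kcal/mol; the calculation at ωB97M-V/def2-TZVP has -43.8 kcal/mol, a gap of 0.5 kcal/mol, inside the margin.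

How often such an estimate holds was counted on some computed cases of the class; for further cases it may hold less often.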